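The labels in `[H]/N=C\[C:6](=[CH2:3])[CH:8](N)[NH:4]C>>[H]/N=C\[C:6]1([NH:4]C)[CH2:3][CH:8]1N` name the bonds to be made and broken. The class of this step gathers steps that start from one molecule, drawn from two public data sets and recomputed at one level, in each of which, as here, a carbon-carbon bond forms, a carbon-nitrogen bond forms, a carbon-nitrogen bond breaks and a carbon-carbon double bond becomes a single bond. For the class it counts which bonds change and which of them share an atom, nothing else in the molecule; no member has more than 10 non-hydrogen atoms. C8-C3 and N4-C6 have to be made, C8-N4 has to be broken, and C6-C3 drops to a single bond. The reactant `[H]/N=C\[C:6](=[CH2:3])[CH:8](N)[NH:4]C` is an open-chain molecule in which C3, C6 and C8 form a chain with C6 at its centre. C6 is an alkene carbon: it carries the double bond to the methylene end C3, a single bond to C8, and the carbon of an imine group whose nitrogen bears a hydrogen. C8 is a saturated carbon bearing one hydrogen and two nitrogens: that of an amino group and N4, the nitrogen of a methylamino group. N4 bears one hydrogen and the methyl group. The product `[H]/N=C\[C:6]1([NH:4]C)[CH2:3][CH:8]1N` is a cyclopropane, and what is new in it is the three-membered ring of C3, C6 and C8, closed by C8-C3. C6 now bears the methylamino group and the imine carbon, and C8 bears the amino group and one hydrogen. At the saddle point the reacting atoms C3, C6, N4 and C8 form a ring of four atoms. In this class one molecule passes through the saddle point; level, geometries and harmonic frequencies: B3LYP-D3(BJ)/def2-SVP, gas phase; both barriers count from the minimum at the reactant end of the path. The zero-point energy is the vibrational energy left at absolute zero; the saddle point's share less the starting point's is added to the electronic barrier. This step's barrier goes from 69.8 kcal/mol in electronic energy to 66.2 kcal/mol with zero-point energy: by -3.6 kcal/mol. 180 steps of the class are counted: their median correction is -2.0 kcal/mol, and four of five run from -3.8 kcal/mol to -1.2 kcal/mol; this step's correction lies inside that range. To estimate a further step of this class, take 2.0 kcal/mol off its electronic barrier and expect to be within 1.8 kcal/mol, as for at least four in five counted steps. What the median correction gives here, 67.8 kcal/mol, misses the computed 66.2 kcal/mol by 1.6 kcal/mol: inside the margin.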